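`CC(C)(c1ccc(F)cc1)[C:6]#[CH:3].Cl[B:1](Cl)[Cl:2]`

Two bonds have to be made, C3-B1 and C6-Cl2, and one has to be broken, B1-Cl2, on the way across `CC(C)(c1ccc(F)cc1)[C:6]#[CH:3].Cl[B:1](Cl)[Cl:2]>>CC(C)(c1ccc(F)cc1)/[C:6](=[CH:3]/[B:1](Cl)Cl)[Cl:2]`.

As drawn, from left to right, this step is a haloboration of an alkyne, boron and the halogen adding to one side over four centres.

What is the molecule that carries C3 and C6? It is a terminal alkyne. C3 is the open end of the triple bond and bears one hydrogen. C6, the inner alkyne carbon, is bonded to a carbon that bears two methyl groups and a benzene ring. That ring has a fluorine atom para to the point of attachment.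

What is its partner? It is boron trichloride, in which B1 bears three chlorine atoms, and Cl2 is one of these three.

What stands on the other side of the arrow? There is one molecule, an alkenyl dichloroborane, and it holds every atom of the two reactants.

Where does Cl2 end up? It passes from B1 to C6.

What is the link between C3 and C6 in the product? C3-C6, a triple bond in the alkyne, is a double bond here.

What sits at the two ends of that double bond? C3 bears its hydrogen and B1, and B1 has two chlorine atoms. C6 bears Cl2 and the carbon with the two methyl groups and the fluorinated ring. As drawn, B1 and Cl2 stand cis to each other across C3-C6, and that same carbon stands trans to B1.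

Reaction energies are differences between the separate, relaxed molecules of the two sides; all energies are electronic energies in the gas phase; both levels are run on one set of geometries, from B3LYP-D3(BJ)/def2-SVP. This step's reaction energy is -15.3 kcal/mol at B3LYP/def2-SVP and -23.8 kcal/mol at B3LYP-D3(BJ)/def2-SVP: a shift of -8.5 kcal/mol. Over 87 counted steps of this class, the median shift is -7.5 kcal/mol, with eight of ten between -11.0 kcal/mol and -5.2 kcal/mol; this step is among those counted and lies inside that span. For a further step of this class, the estimate of the reaction energy at B3LYP-D3(BJ)/def2-SVP is the value at B3LYP/def2-SVP less 7.5 kcal/mol, allowing 3.5 kcal/mol, that span's farthest reach from its median; that margin is on the change of level alone. This step by the rule: -15.3 kcal/mol less 7.5 kcal/mol comes to -22.8 kcal/mol, against -23.8 kcal/mol at B3LYP-D3(BJ)/def2-SVP; the difference, 1.0 kcal/mol, is inside the margin; if the 7.5 kcal/mol is left out, the gap comes to 8.5 kcal/mol.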